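`CCC/[C:9]([CH2:1]CC)=[O+:2]/[O-:5]>>CCC/[C:9](=[CH:1]/CC)[O:2][OH:5]`

`c1ccc(C/[C:9](=[O+:2]/[O-:5])[CH2:1]c2ccccn2)nc1>>c1ccc(C/[C:9]([O:2][OH:5])=[CH:1]/c2ccccn2)nc1`

Read from left to right, both reactions drawn here are of one class: each is a 1,4-shift of a hydrogen from the syn alkyl group of a carbonyl oxide to its end oxygen.

Same in both: the core is a carbonyl oxide, with C9 double-bonded to O2, a positive formal charge on O2 and a negative one on the end oxygen O5. C9 also carries two arms, each attached through a methylene carbon. C1 is the methylene carbon of one arm, and H1 is the hydrogen on it that moves. The bond changes are also shared: H1-O5 forms and H1-C1 breaks, C1-C9 rises to a double bond, and C9-O2 drops to a single bond.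

The difference is the group on C1. In the ethyl member, C1 carries an ethyl group, and each arm is a propyl chain. In the 2-pyridyl member, C1 carries a 2-pyridyl group, a pyridine ring joined through the ring carbon beside its nitrogen. This group sits directly on a reacting atom, the carbon that gives up H1. Both reactants are symmetric as drawn, and the second arm of the 2-pyridyl member carries the same ring on its own methylene carbon, outside the reacting atoms.

Each product is an uncharged alkene with a hydroperoxide group on C9, where O2 is bound to C9 and the former H1 now sits on O5. The group on C1 stays in place as a substituent of the new double bond.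

A gap is called only where it is larger than 1.0 kcal/mol; a barrier means, for both members, the height above the reactant at its lowest located minimum; the barriers are given in electronic energy, in the gas phase; both levels use one set of geometries, optimised at B3LYP-D3(BJ)/def2-SVP.

At B3LYP-D3(BJ)/def2-SVP, the ethyl member has a barrier of 18.4 kcal/mol and the 2-pyridyl member one of 19.0 kcal/mol: the two lie 0.6 kcal/mol apart, too close to call.

The ethyl member's barrier stands at 18.6 kcal/mol and the 2-pyridyl member's at 20.2 kcal/mol at ωB97M-V/def2-TZVP: the ethyl member has the lower barrier, by 1.6 kcal/mol.

Set against B3LYP-D3(BJ)/def2-SVP, ωB97M-V/def2-TZVP moves the ethyl member's barrier by +0.2 kcal/mol and the 2-pyridyl member's by +1.2 kcal/mol: the gap (the 2-pyridyl member's barrier less the ethyl member's) goes from +0.6 kcal/mol to +1.6 kcal/mol and so moves by 1.0 kcal/mol.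

Over 82 counted pairs, made of 38 reactions of this class, the same change of level moves a barrier by 0.4 kcal/mol in the median and a pair's gap by 0.7 kcal/mol, sizes without sign; eight of ten gaps move by 1.2 kcal/mol or less; among the 54 pairs with a called gap at B3LYP-D3(BJ)/def2-SVP the order is the same at ωB97M-V/def2-TZVP for 50, the other way round for none and too close to call for 4; this pair is among those counted.

Turning to a further pair of the class, what the gap is at B3LYP-D3(BJ)/def2-SVP serves as the estimate at ωB97M-V/def2-TZVP, and eight of ten stay within 1.2 kcal/mol of that; a barrier's own median move, 0.4 kcal/mol, does not exceed a gap's 0.7 kcal/mol; the 1.2 kcal/mol comes from the spread of the gaps' moves and says nothing of the error of either level.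

Here the gap moves by 1.0 kcal/mol, which is within the allowance of 1.2 kcal/mol; at B3LYP-D3(BJ)/def2-SVP the two are too close to call; at ωB97M-V/def2-TZVP the ethyl member has the lower barrier.

How often such an estimate holds was counted on some computed cases of the class; for further cases it may hold less often.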